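The open chain `[H]/[N:8]=[CH:6]\[C:3](C)=[CH:1]\O` runs from N8 through C6 and C3 to C1. N8 carries one hydrogen and is doubly bonded to C6. C3 carries a methyl group. C1, at the other end of the chain, carries a hydroxyl group and one hydrogen. The product `C[C:3]1=[CH:6][NH:8][CH:1]1O` holds the same four atoms in a ring.

Which bonds have to change? The two chain ends are joined, so C1-N8 forms and a ring of four atoms closes. C3-C1 drops to a single bond, C3-C6 rises to a double bond, and C6-N8 drops to a single bond. The hydrogen on N8, the methyl group and the hydroxyl group remain where they are drawn.

What would one expect from these structures alone? The forecaster reasoned that the two chain ends would turn and the new bond would close in a single continuous motion, so the path should run without any resting place on the way. The forecaster argued that the open chain would give up its conjugation on closing into a small ring. It reasoned that the closure should therefore cost energy overall, and that the transition state should look like the ring. The forecaster thought the hydroxyl group on C1 would ease the climb somewhat, and it thought the methyl group on C3 would change next to nothing. From these arguments the forecaster guessed a height for the barrier.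

Two conventions are needed for the walk along the path. On energies: energies are given in electronic energy at B3LYP-D3(BJ)/def2-SVP in the gas phase, unless something else is named, and a barrier is counted from the minimum at the reactant end of the path. On bonds: by bond order is meant the Wiberg bond order in the IAO basis, by charge the IAO charge.

How does the molecule stand in the middle of the stretch? The thing to look at is the gap between the two chain ends. The calculation gives a point there: 50% into the stretch of the path in which the bonds change, the electronic energy at B3LYP-D3(BJ)/def2-SVP in the gas phase stands at 45.4 kcal/mol above the minimum at the reactant end of the path; C1-N8 is 2.12 Å long (bond order 0.49).

Where does the top of the path lie? According to the calculation, the transition state comes at 55% of the stretch of the path in which the bonds change. On its position: the blind forecast that the transition state would be late does not hold: judged by how far the bond changes have come, the transition state is central.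

How high is the top? The calculation gives a 45.8 kcal/mol barrier in electronic energy above the minimum at the reactant end of the path at B3LYP-D3(BJ)/def2-SVP in the gas phase. With the energy taken again on the same geometries, the calculation gives a 45.0 kcal/mol barrier in electronic energy above the minimum at the reactant end of the path at ωB97M-V/def2-TZVP//B3LYP-D3(BJ)/def2-SVP in the gas phase. On the height: the blind forecast of 42.0 kcal/mol for the barrier in electronic energy above the minimum at the reactant end of the path at B3LYP-D3(BJ)/def2-SVP in the gas phase came out 3.8 kcal/mol too low.

What is left to happen beyond the top? The ring has still to settle, and the same gap between C1 and N8 is the thing to watch. Close to the product end the calculation gives this point: 99% into the stretch of the path in which the bonds change, the electronic energy at B3LYP-D3(BJ)/def2-SVP in the gas phase stands at 28.4 kcal/mol above the minimum at the reactant end of the path; C1-N8 is 1.63 Å long (bond order 0.88).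

Does anything interrupt the path between the two ends? On its shape: the blind forecast that the path would run in one stage holds: the path runs in one stage.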